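A: How high is the barrier for this step?

B: Take the drawing first: `C(=N\Nc1nc(-c2ccccc2)cs1)/c1ccccc1[CH:2]=[O:4].[RuH:6]<-1<-2<-3<-4<-5<-6(<-[cH]7[c]1([cH]2[cH]5[c]4([cH]37)C)C(C)C)[O]CC[NH:1]6C>>C(=N\Nc1nc(-c2ccccc2)cs1)/c1ccccc1[CH2:2][OH:4].[Ru:6]<-1<-2<-3<-4<-56([O]CC[N:1]6C)<-[cH]6[c]5(C(C)C)[cH]1[cH]2[c]4([cH]63)C`. Behind both geometries and energies stands a neural network potential named OrbMol v2.

A: What sits on the metal?

B: The ligands of Ru6 at the start include cymene and an amino alkoxide. The cymene ring carries its methyl and isopropyl groups, and the alkoxide oxygen reaches N1 through an ethylene bridge, which closes a chelate ring on Ru6. H6 sits on Ru6, and H1 sits on N1, which also holds a methyl group.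

A: And the other molecule?

B: It is an aryl aldehyde, with C2 carrying O4 as a carbonyl. Its benzene ring holds, at the neighbouring position, a hydrazone group that ends in a phenylthiazole.

A: What happens between the two?

B: In kind, the step is a transfer of two hydrogens, one from ruthenium and one from nitrogen, to a carbonyl group. In the drawing C2-H6 and O4-H1 form while Ru6-H6 and N1-H1 break. The two drawn molecules lie together as one complex at the start and at the end.

A: Did anyone estimate the step blind?

B: The forecaster had the structures, the type of step, the method and a remark on the start, but no number. The forecaster judged H6 strongly hydridic, with the cymene ring and the alkoxide oxygen both pushing density onto Ru6. It reasoned that coordination acidified H1 and placed it within reach of O4, giving a cyclic outer-sphere arrangement with the carbonyl kept off the metal. It took the aryl aldehyde for a good, unhindered acceptor, and it allowed that the methyl on N1 added some crowding and made H1 slightly less acidic. From a start already held together by a hydrogen bond, it expected a small climb. It expected the hydride to run ahead and H1 to follow late, at an early to central saddle point, with C2-H6 still long and Ru6-H6 stretched only a little. It weighed the new carbon-hydrogen and oxygen-hydrogen bonds against the lost hydride and the unsaturated amido centre, and it judged the step mildly exothermic.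

A: What did the calculation give?

B: OrbMol v2 imitates ωB97M-V/def2-TZVPD; a small network taught at that level on like steps corrected its electronic energies. Zero-point energy is missing from the electronic energies, and a hydrogen moves in this step. The scale is gas-phase electronic energy, from the starting minimum. The step carries an activation barrier of 7.0 kcal/mol. One conformer and arrangement of the partners was followed, and a lower one is not ruled out. For the barrier the guess, 7.0 kcal/mol, equals what was computed. Counted from the start, the final form is 5.3 kcal/mol lower. For the end minus the start the forecast came to -4.0 kcal/mol, 1.3 kcal/mol too high.

A: What does the saddle point look like?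

B: At this saddle point the hydride is in motion, and the proton is still on nitrogen. Ru6-H6 stands at 1.74 Å in the transition state, and C2-H6 is 1.40 Å in the transition structure. The guess of 1.73 Å for Ru6-H6 at the transition state lay 0.01 Å too short. On C2-H6 in the transition state the forecaster said 1.55 Å, which is 0.15 Å too long.

A: And the proton?

B: N1-H1 is 1.04 Å at the saddle, and O4-H1 is 1.71 Å at the saddle point.

A: What about the atoms around the moving pair?

B: Ru6-N1 is 2.16 Å in the transition state, and at the transition state O4-C2 comes to 1.27 Å. At the saddle point the angle Ru6-H6-C2 comes to 158°, and the angle N1-H1-O4 is 165° at the saddle. In the arrangement computed, the aromatic ring on C2 faces the ring ligand of Ru6.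

A: Can you give the same lengths for both ends of the step?

B: No bond lengths are given for the start and the end, as too few were checked. The path runs through to the alcohol, and it is less sure that no ion pair, with the hydride alone moved, lies on the way behind a saddle point of its own.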